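Groups at the reacting atoms first, straight from the drawing: `C[Se@@:8](=[O:6])[C@H:9]1CCC[CH2:1]1>>C[Se:8][OH:6].C1C[CH:9]=[CH:1]C1`. The step drawn here, read from left to right, is a selenoxide syn elimination. The reactant is a cyclopentane ring with a single substituent. Ring carbon C9 carries one hydrogen and the selenium Se8, and Se8 carries a methyl group and the oxygen O6, drawn with a double bond. Next door on the ring sits C1, a methylene carbon, and H1 is one of its two hydrogens. H1 passes from C1 to O6: H1-C1 breaks and H1-O6 forms. C9-Se8 breaks as well, and C1-C9 rises to a double bond. Two molecules come out of this. One is cyclopentene, `[CH:1]1=[CH:9]CCC1`. The other is `C[Se:8][OH:6]`, where Se8 holds the methyl group and a single bond to O6, which now bears the former H1.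

Every structure stays as optimised in the gas phase; a solvent model changes the energy alone; the barriers told here are electronic energies, all at B3LYP-D3(BJ)/def2-SVP; barriers are heights above the reactant at its lowest located minimum. For this step the calculation gives a barrier of 16.9 kcal/mol in the gas phase and of 18.3 kcal/mol in a conductor-like polarizable continuum model of toluene; that makes a shift of +1.4 kcal/mol. In the class as counted, 134 steps, the shifts centre on a median of +1.1 kcal/mol, with eight of ten inside +0.4 kcal/mol to +1.5 kcal/mol; this step, itself counted, lies within that span. As for a further step of this class, the class's rule gives that step's barrier in the conductor-like model of toluene as the one in the gas phase plus 1.1 kcal/mol, plus or minus 0.7 kcal/mol (so far does the span reach from its median); no error of a continuum model is in that margin, only the spread of the shift; with 0.7 kcal/mol of margin on 1.1 kcal/mol, eight cases of ten share the sign of the shift, while its size runs from +0.4 kcal/mol to +1.5 kcal/mol. With this step's own numbers the rule reads 16.9 kcal/mol plus 1.1 kcal/mol, or 18.0 kcal/mol, beside 18.3 kcal/mol computed in the conductor-like model of toluene; the two lie 0.3 kcal/mol apart, inside the margin; without the 1.1 kcal/mol of the rule the gap is 1.4 kcal/mol. On the same geometries the more reliable ωB97M-V/def2-TZVP gives this step a gas-phase barrier of 24.5 kcal/mol.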